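Two bonds have to break and two have to form in `FC(F)(F)c1cccc([CH2:5][OH:6])c1.C1CC1[CH:1]=[O:2]>>FC(F)(F)c1cccc([CH:5]=[O:6])c1.C1CC1[CH2:1][OH:2]`. H5-C5 and O6-H6 break; H5-C1 and H6-O2 form. The alcohol `[OH:6][CH2:5]c1cccc(C(F)(F)F)c1` carries a trifluoromethyl group on its benzene ring, and the aldehyde `[O:2]=[CH:1]C1CC1` carries a cyclopropyl ring. C5-O6 rises to a double bond, and C1-O2 drops to a single bond.

As drawn, from left to right, this step is an uncatalysed transfer of two hydrogens from an alcohol to a carbonyl group.

How high is the barrier of this step? In which kind of energy is it quoted, and from which zero is it counted?

What follows is electronic energy at ωB97M-V/def2-TZVP on geometries from B3LYP-D3(BJ)/def2-SVP in the gas phase, with each barrier counted from the separated molecules, wherever nothing else is named. For this step the calculation finds a barrier of 27.8 kcal/mol in electronic energy above the separated molecules at ωB97M-V/def2-TZVP//B3LYP-D3(BJ)/def2-SVP in the gas phase.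

What happens when the vibrations enter? Zero-point energy is the vibrational energy that a molecule keeps even in its lowest state. With that term included, the saddle point stands at a barrier of 24.8 kcal/mol in electronic energy with zero-point energy above the separated molecules at ωB97M-V/def2-TZVP//B3LYP-D3(BJ)/def2-SVP in the gas phase. Read as a shift, going from electronic energy to electronic energy with zero-point energy at B3LYP-D3(BJ)/def2-SVP in the gas phase lowers the barrier, counted from the separated molecules, by 3.0 kcal/mol.

Which number belongs to enthalpy? The same saddle point has a barrier of 24.0 kcal/mol in enthalpy above the separated molecules at ωB97M-V/def2-TZVP//B3LYP-D3(BJ)/def2-SVP in the gas phase. As a shift, going from electronic energy to enthalpy at B3LYP-D3(BJ)/def2-SVP in the gas phase lowers the barrier, counted from the separated molecules, by 3.8 kcal/mol.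

And free energy? Here the saddle point has a barrier of 38.1 kcal/mol in free energy (harmonic, 1 atm) above the separated molecules at ωB97M-V/def2-TZVP//B3LYP-D3(BJ)/def2-SVP in the gas phase.

How does the treatment of the low modes enter? Treated after Grimme, they give a barrier of 39.1 kcal/mol in free energy (low modes after Grimme, 1 atm) above the separated molecules at ωB97M-V/def2-TZVP//B3LYP-D3(BJ)/def2-SVP in the gas phase.

Which values go with the other standard state? The harmonic treatment gives a barrier of 36.2 kcal/mol in free energy (harmonic, 1 M) above the separated molecules at ωB97M-V/def2-TZVP//B3LYP-D3(BJ)/def2-SVP in the gas phase, and the low modes after Grimme give a barrier of 37.2 kcal/mol in free energy (low modes after Grimme, 1 M) above the separated molecules at ωB97M-V/def2-TZVP//B3LYP-D3(BJ)/def2-SVP in the gas phase.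

From where is all this counted? Every barrier so far starts at the separated molecules. The two partners also form a complex, and that minimum at the reactant end of the path is a zero of its own. From there the step has a barrier of 38.3 kcal/mol in electronic energy above the complex of the two partners at ωB97M-V/def2-TZVP//B3LYP-D3(BJ)/def2-SVP in the gas phase. With the low modes after Grimme, the same zero gives a barrier of 35.6 kcal/mol in free energy (low modes after Grimme, 1 M) above the complex of the two partners at ωB97M-V/def2-TZVP//B3LYP-D3(BJ)/def2-SVP in the gas phase.

Where does the step lead? The step has a reaction energy of 6.2 kcal/mol in electronic energy between the minima at the two ends of the path at B3LYP-D3(BJ)/def2-SVP in the gas phase. The path has a reaction energy of 5.8 kcal/mol in electronic energy between the minima at the two ends of the path at ωB97M-V/def2-TZVP//B3LYP-D3(BJ)/def2-SVP in the gas phase.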